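Two bonds have to be made in `C[C-:9](C)[N+:5]#[CH:6].C[C:1](C)=[N:7]CC#N>>C[C:9]1(C)[N:5]=[CH:6][C:1](C)(C)[N:7]1CC#N`: C6-C1 and C9-N7. Nothing has to be broken outright, and no atom leaves either partner. C1-N7 drops to a single bond.

Read the left-hand partner atom by atom. C9 bears two methyl groups and the formal negative charge, N5 bears the formal positive charge, and C6 is the terminal carbon with one hydrogen, joined to N5 by a triple bond as drawn. The right-hand partner has C1 with two methyl groups of its own, doubly bonded to N7, and N7 carries the cyanomethyl group. So the chain C9, N5, C6 has two ends, and the C1-N7 double bond has two ends: C6 goes to C1, and C9 goes to N7.

The product holds one five-membered ring. In that ring C9 and C1 each keep their two methyl groups, N7 keeps the cyanomethyl group, and C6 keeps its hydrogen, now doubly bonded to N5. The formal charges of the left-hand partner are gone.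

As drawn, from left to right, this step is a 1,3-dipolar cycloaddition of a nitrile ylide to an imine.

The drawings leave open which distances the atoms have along the path, where the transition state lies and how high the barrier stands. Throughout, energies are given in electronic energy at B3LYP-D3(BJ)/def2-SVP in the gas phase and a barrier is counted from the complex of the two partners, unless something else is named. Likewise, by bond order is meant the Wiberg bond order in the IAO basis, by charge the IAO charge.

The atoms to watch are C6 and C1 on one side, C9 and N7 on the other. What are the distances C6-C1 and C9-N7 near the start of the stretch in which the bonds change? The point at 2% of the stretch of the path in which the bonds change has an electronic energy at B3LYP-D3(BJ)/def2-SVP in the gas phase of 4.1 kcal/mol above the complex of the two partners, with 2.62 Å for C6-C1 (bond order 0.08), 2.82 Å for C9-N7 (0.03).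

Where does the transition state lie? The transition state is reached at 33% of the stretch of the path in which the bonds change.

How high is it? The climb comes to a 9.3 kcal/mol barrier in electronic energy above the complex of the two partners at B3LYP-D3(BJ)/def2-SVP in the gas phase. Beside it stands a 10.4 kcal/mol barrier in electronic energy above the complex of the two partners at ωB97M-V/def2-TZVP//B3LYP-D3(BJ)/def2-SVP in the gas phase.

By the bond orders, how far have the two forming bonds come at the transition state? Early or late is judged here by the bond orders: on average the two forming bonds have come 28% of their way at the transition state (early under 40%, late over 60%), which makes it early; the place on the way, in per cent of the stretch, is a second measure. The path has a single stage.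

What do C6-C1 and C9-N7 show near the close of the stretch? The point at 99% of the stretch of the path in which the bonds change has an electronic energy at B3LYP-D3(BJ)/def2-SVP in the gas phase of 33.4 kcal/mol below the complex of the two partners, with 1.52 Å for C6-C1 (bond order 0.96), 1.71 Å for C9-N7 (0.85). From the point at 99% of that stretch the energy has 17.2 kcal/mol yet to fall to the minimum at the product end of the path. The calculation gives a -50.6 kcal/mol reaction energy in electronic energy between the minima at the two ends of the path at B3LYP-D3(BJ)/def2-SVP in the gas phase.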